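Start with what the drawing of `CCC(=O)[C:1]1=[CH:6][CH:2]=[CH:4][C:7](C)(C)[S:5]1>>CCC(=O)[C:1](/[CH:6]=[CH:2]\[CH:4]=[C:7](C)C)=[S:5]` shows, and ask what it settles. The reactant has a six-membered ring. S5 sits in it between C1 and C7. C7 is saturated and carries two methyl groups, while C1 carries a propanoyl group and is joined to C6 by a double bond. As drawn, from left to right, this step is a six-electron ring opening of a 2H-thiopyran, in which the bond from sulfur to the saturated ring carbon breaks, to an open-chain thiocarbonyl compound with a cis middle double bond. Which bonds have to change? S5-C7 breaks, S5-C1 rises to a double bond, C7-C4 rises to a double bond and C2-C6 rises to a double bond, while C4-C2 and C6-C1 each drop to a single bond.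

What can be said of the cost before any calculation? The forecaster reasoned that the two methyl groups would stabilise the new alkene at C4-C7 and ease the opening. The forecaster pictured a barrier like those of related thermal ring openings, lowered by that substitution. The forecaster judged that the propanoyl group would give the open form little stabilisation. It thought the carbon-sulfur double bond a poor bond beside the single bond lost and an extra carbon-carbon double bond that it mistakenly counted as gained (the open form has no more carbon-carbon double bonds than the ring). Extended conjugation should offset part of this, and the open form was expected to lie above the ring.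

What has to be known now is the height itself. A height needs its terms stated first: what follows is electronic energy at ωB97M-V/def2-TZVP on geometries from B3LYP-D3(BJ)/def2-SVP in the gas phase, with each barrier counted from the reactant at its lowest located minimum, wherever nothing else is named. So how high is the saddle point? The calculation finds a barrier of 31.5 kcal/mol above the reactant at its lowest located minimum, in electronic energy at ωB97M-V/def2-TZVP//B3LYP-D3(BJ)/def2-SVP in the gas phase. On that height, the blind forecast of 25.0 kcal/mol for the barrier in electronic energy above the reactant at its lowest located minimum at ωB97M-V/def2-TZVP//B3LYP-D3(BJ)/def2-SVP in the gas phase proved 6.5 kcal/mol too low.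

But counted from where? A second zero supplies a barrier of 31.5 kcal/mol above the minimum at the reactant end of the path, in electronic energy at ωB97M-V/def2-TZVP//B3LYP-D3(BJ)/def2-SVP in the gas phase.

Does the height depend on the level, with the geometries held fixed? The barrier in electronic energy above the reactant at its lowest located minimum in the gas phase, always with the saddle point and the minima on both sides as optimised at B3LYP-D3(BJ)/def2-SVP, comes to 23.8 kcal/mol at B3LYP-D3(BJ)/def2-SVP, 30.0 kcal/mol at M06-2X/def2-TZVP, 28.6 kcal/mol at PBE0-D3(BJ)/def2-TZVP, 29.0 kcal/mol at ωB97X-D/6-311+G(d,p) and 31.5 kcal/mol at ωB97M-V/def2-TZVP. Each of these can be set against the geometry's own level in turn. Going from B3LYP-D3(BJ)/def2-SVP to M06-2X/def2-TZVP//B3LYP-D3(BJ)/def2-SVP, in electronic energy in the gas phase, raises the barrier, counted from the reactant at its lowest located minimum, by 6.2 kcal/mol. Going from B3LYP-D3(BJ)/def2-SVP to PBE0-D3(BJ)/def2-TZVP//B3LYP-D3(BJ)/def2-SVP, in electronic energy in the gas phase, raises the barrier, counted from the reactant at its lowest located minimum, by 4.8 kcal/mol. Going from B3LYP-D3(BJ)/def2-SVP to ωB97X-D/6-311+G(d,p)//B3LYP-D3(BJ)/def2-SVP, in electronic energy in the gas phase, raises the barrier, counted from the reactant at its lowest located minimum, by 5.2 kcal/mol.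

And where does the step lead, once the saddle point is passed? The step carries a reaction energy of 25.6 kcal/mol between the minima at the two ends of the path, in electronic energy at ωB97M-V/def2-TZVP//B3LYP-D3(BJ)/def2-SVP in the gas phase. The same path shows a reaction energy of 19.1 kcal/mol between the minima at the two ends of the path, in electronic energy at B3LYP-D3(BJ)/def2-SVP in the gas phase. The calculation adds a reaction energy of 21.5 kcal/mol between the reactant and the product, each at its lowest located minimum, in electronic energy at ωB97M-V/def2-TZVP//B3LYP-D3(BJ)/def2-SVP in the gas phase. The blind forecast of 7.0 kcal/mol for the reaction energy in electronic energy between the reactant and the product, each at its lowest located minimum at ωB97M-V/def2-TZVP//B3LYP-D3(BJ)/def2-SVP in the gas phase proved 14.5 kcal/mol too low.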